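Question: for the step `COC(=O)[C:1](C(C)=O)=[N+:6]=[N-:3].COCC[C:2]#[CH:7]>>COCC[C:2]1=[CH:7][N:3]=[N:6][C@:1]1(C(C)=O)C(=O)OC`, what is the barrier, and how far does its number depend on the level of theory applied to the same geometries?

In the diazo compound `COC(=O)[C:1](=[N+:6]=[N-:3])C(C)=O`, C1 carries an ester group and an acetyl group and is bonded to N6, with N3 as the terminal nitrogen of the diazo unit. In the alkyne `[CH:7]#[C:2]CCOC`, C7 is the terminal carbon with its hydrogen, while C2 bears a methoxyethyl chain. Two bonds form, C1-C2 and N3-C7, while C1-N6 drops to a single bond and C2-C7 drops to a double bond. The drawn product `COCCC1=CN=N[C@]1(C(C)=O)C(=O)OC` has a five-membered ring. As drawn, from left to right, this step is a 1,3-dipolar cycloaddition of a diazo compound to an alkyne.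

From the structures, the forecaster reasoned that the two carbonyl groups stabilised the starting dipole. The forecaster expected the loss of that delocalization to raise the barrier. It expected the distortion of the linear alkyne to offset part of the gain from bond formation. The forecaster reasoned that pi bonds would be traded for single bonds, and it expected a clearly exothermic step. It thought the quaternary C1 would keep the ring from tautomerising, and it expected the diazo compound to give up its own stabilisation on the way.

How high is the saddle point? For the numbers that follow, energies are given in electronic energy at ωB97M-V/def2-TZVP//B3LYP-D3(BJ)/def2-SVP in the gas phase and a barrier is counted from the separated molecules, unless something else is named. The saddle point of this step has a 25.9 kcal/mol barrier in electronic energy above the separated molecules at ωB97M-V/def2-TZVP//B3LYP-D3(BJ)/def2-SVP in the gas phase. The blind forecast of 24.0 kcal/mol for the barrier in electronic energy above the separated molecules at ωB97M-V/def2-TZVP//B3LYP-D3(BJ)/def2-SVP in the gas phase lies 1.9 kcal/mol under the calculated value and counts as a hit.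

What does the number become at other levels? With the saddle point and the minima on both sides kept as optimised at B3LYP-D3(BJ)/def2-SVP, the barrier in electronic energy above the separated molecules in the gas phase comes to 17.2 kcal/mol at B3LYP-D3(BJ)/def2-SVP, 16.1 kcal/mol at B3LYP-D3(BJ)/6-31G(d), 17.6 kcal/mol at PBE0-D3(BJ)/def2-SVP, 23.3 kcal/mol at PBE0-D3(BJ)/def2-TZVP and 25.9 kcal/mol at ωB97M-V/def2-TZVP. Staying with one functional and changing the basis set, with B3LYP-D3(BJ)/def2-SVP as the reference, B3LYP-D3(BJ)/6-31G(d)//B3LYP-D3(BJ)/def2-SVP gives a barrier, counted from the separated molecules, that is 1.1 kcal/mol lower, in electronic energy in the gas phase. Changing the functional and keeping the basis set, with B3LYP-D3(BJ)/def2-SVP as the reference, PBE0-D3(BJ)/def2-SVP//B3LYP-D3(BJ)/def2-SVP moves the barrier, counted from the separated molecules, by no more than 0.4 kcal/mol, in electronic energy in the gas phase: the two values count as about the same. Changing both, with B3LYP-D3(BJ)/def2-SVP as the reference, PBE0-D3(BJ)/def2-TZVP//B3LYP-D3(BJ)/def2-SVP gives a barrier, counted from the separated molecules, that is 6.1 kcal/mol higher, in electronic energy in the gas phase.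

Where does the step lead? The path ends with a -42.2 kcal/mol reaction energy in electronic energy between the minima at the two ends of the path at ωB97M-V/def2-TZVP//B3LYP-D3(BJ)/def2-SVP in the gas phase. The same path carries a -39.1 kcal/mol reaction energy in electronic energy between the minima at the two ends of the path at B3LYP-D3(BJ)/def2-SVP in the gas phase. The separate molecules give a -42.9 kcal/mol reaction energy in electronic energy between the separate, relaxed molecules of the two sides at ωB97M-V/def2-TZVP//B3LYP-D3(BJ)/def2-SVP in the gas phase. The blind forecast of -31.0 kcal/mol for the reaction energy in electronic energy between the separate, relaxed molecules of the two sides at ωB97M-V/def2-TZVP//B3LYP-D3(BJ)/def2-SVP in the gas phase lies 11.9 kcal/mol over the calculated value.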